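What could the forecaster see, and what was hidden from it? It saw the two drawn structures, `C=[N:9][n:4]1[n:5][n:2][c:8](C)[cH:1]1` and `C=[N:9][CH:1]1[C:8](C)=[N:2][N:5]=[N:4]1`, the bonds that change, the method and the medium. It saw no energy, no distance and no bond order.

The drawings alone already tell a good deal. The reactant is a five-membered ring with three nitrogen atoms and two carbon atoms. N9 carries a methylene group by a double bond and hangs on the ring nitrogen N4. In the product the same N9, still joined to its methylene carbon, hangs on the neighbouring ring carbon C1. The N4-N9 bond breaks and the C1-N9 bond forms. C1 keeps its hydrogen and ends with four single bonds. C8 bears the methyl group in both drawings.

How did the forecaster get from there to a barrier? The forecaster reasoned, mistakenly, that a group sliding across one edge of a ring in a single motion would meet an unfavourable electronic situation; in this ring such a slide is a thermally allowed sigmatropic shift. It thought that the lone pair on the migrating nitrogen and its attached double bond could ease this supposed difficulty somewhat. The forecaster argued that the ring would give up its cyclic delocalisation, so the step should cost energy overall and should have a barrier beyond that of ordinary shifts in open chains. The methyl group was expected to matter only mildly.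

And the geometry? The forecaster inferred that a step costing energy should have a transition state looking like the product. It pictured N9 over the edge between N4 and C1, and it expected the old bond to be stretched past a normal single bond while the new bond would still be longer than a normal single bond.

Which number has to be known at the outset? The position of N9 at the saddle point. The old bond starts from an N4-N9 distance of 1.37 Å at the reactant end of the path, and the optimised saddle point has an N4-N9 distance of 2.02 Å at the transition state. On that stretch, the forecast of 1.85 Å for N4-N9 is 0.17 Å shorter than the calculated value. The new bond has to be asked about next. In the same structure there is a C1-N9 distance of 2.14 Å, and the path ends with a C1-N9 distance of 1.44 Å at the product end of the path. The blind forecast of 2.05 Å for C1-N9 at the transition state is 0.09 Å shorter than the calculated value and counts as a hit.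

Distances do not tell how much bonding is left or gained, and a second measure is needed. Here by bond order is meant the Wiberg bond order in the IAO basis, by charge the IAO charge, at B3LYP-D3(BJ)/def2-SVP. The calculation finds N4-N9 with a bond order of 0.36 at the transition state and C1-N9 with a bond order of 0.34. How far along is each? N4-N9 has covered 68% of the way to its product bond order, and C1-N9 has covered 33% of the way to its product bond order. For the pair as a whole, the two forming and breaking bonds have made 51% of their change in bond order on average. Where on the path does the saddle point then stand? The blind forecast that the transition state would be late does not hold: the transition state is central.

What happens in the ring meanwhile? The ring bonds at the saddle point are N4-N5 with a bond order of 1.50 at the transition state, C8-N2 with a bond order of 1.46 and C8-C1 with a bond order of 1.34.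

The remaining question is the height, and a height needs a convention: barriers are counted from the minimum at the reactant end of the path; unless something else is named they are given in electronic energy, in the gas phase, at ωB97M-V/def2-TZVP//B3LYP-D3(BJ)/def2-SVP. The two ends of the path are separated by a reaction energy in electronic energy between the minima at the two ends of the path at ωB97M-V/def2-TZVP//B3LYP-D3(BJ)/def2-SVP in the gas phase that comes to 8.8 kcal/mol. For the climb itself the computed result is a barrier in electronic energy above the minimum at the reactant end of the path at ωB97M-V/def2-TZVP//B3LYP-D3(BJ)/def2-SVP in the gas phase that comes to 64.9 kcal/mol. Against this number, the blind forecast of 44.0 kcal/mol for the barrier in electronic energy above the minimum at the reactant end of the path at ωB97M-V/def2-TZVP//B3LYP-D3(BJ)/def2-SVP in the gas phase lies 20.9 kcal/mol under the calculated value.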